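`CC(=O)OC[C:5]1=[C:1](C)[CH2:8][S@:4](=O)[O:9][CH2:6]1`

The bonds of this step change inside a ring of six atoms: C1, C8, S4, O9, C6 and C5. The reaction as drawn is `CC(=O)OC[C:5]1=[C:1](C)[CH2:8][S@:4](=O)[O:9][CH2:6]1>>CC(=O)OC[C:5]([C:1](C)=[CH2:8])=[CH2:6].O=[S:4]=[O:9]`. As drawn, from left to right, this step is a retro-hetero-Diels-Alder loss of sulfur dioxide from a sultine to a diene. In the reactant, C5 bears a methylene group that carries the ester group, C1 bears a methyl group, and S4 keeps its doubly bonded oxygen throughout. Two bonds break, C8-S4 and C6-O9. C8-C1 rises to a double bond, as does C5-C6, while C1-C5 drops to a single bond and O9-S4 gains double-bond character.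

How high is the saddle point between these two ends? Does one figure describe it, or does the figure depend on the kind of energy quoted? From which minimum does the count begin?

A convention comes first: unless something else is named, barriers are counted from the reactant at its lowest located minimum and given in electronic energy, in the gas phase, at ωB97M-V/def2-TZVP//B3LYP-D3(BJ)/def2-SVP. On this convention, the calculation gives a 24.9 kcal/mol barrier at ωB97M-V/def2-TZVP//B3LYP-D3(BJ)/def2-SVP in the gas phase, in electronic energy, above the reactant at its lowest located minimum. The first correction is zero-point energy, which leaves a 23.0 kcal/mol barrier at ωB97M-V/def2-TZVP//B3LYP-D3(BJ)/def2-SVP in the gas phase, in electronic energy with zero-point energy, above the reactant at its lowest located minimum.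

The enthalpy of activation is the difference in enthalpy between the transition state and the reactant, the heat taken up in reaching the saddle point at constant pressure. For this step the enthalpy entry is a 23.2 kcal/mol barrier at ωB97M-V/def2-TZVP//B3LYP-D3(BJ)/def2-SVP in the gas phase, in enthalpy, above the reactant at its lowest located minimum. Expressed as a shift, going from electronic energy to enthalpy at B3LYP-D3(BJ)/def2-SVP in the gas phase lowers the barrier, counted from the reactant at its lowest located minimum, by 1.7 kcal/mol.

Free energy is the next kind, and its harmonic form places the saddle point at a 23.1 kcal/mol barrier at ωB97M-V/def2-TZVP//B3LYP-D3(BJ)/def2-SVP in the gas phase, in free energy (harmonic, 1 atm), above the reactant at its lowest located minimum. A change of standard state gives a 23.1 kcal/mol barrier at ωB97M-V/def2-TZVP//B3LYP-D3(BJ)/def2-SVP in the gas phase, in free energy (harmonic, 1 M), above the reactant at its lowest located minimum. With the low modes treated separately, the entry is a 22.8 kcal/mol barrier at ωB97M-V/def2-TZVP//B3LYP-D3(BJ)/def2-SVP in the gas phase, in free energy (low modes after Grimme, 1 atm), above the reactant at its lowest located minimum. The last entry of this series, at the molar standard state, is a 22.8 kcal/mol barrier at ωB97M-V/def2-TZVP//B3LYP-D3(BJ)/def2-SVP in the gas phase, in free energy (low modes after Grimme, 1 M), above the reactant at its lowest located minimum. Expressed as a shift, going from electronic energy to free energy (low modes after Grimme, 1 M) at B3LYP-D3(BJ)/def2-SVP in the gas phase lowers the barrier, counted from the reactant at its lowest located minimum, by 2.1 kcal/mol.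

The count also has a second possible starting point. Every figure so far begins at the reactant's lowest minimum, but the path has a minimum of its own at its reactant end. The saddle point stands at a 23.8 kcal/mol barrier at ωB97M-V/def2-TZVP//B3LYP-D3(BJ)/def2-SVP in the gas phase, in electronic energy, above the minimum at the reactant end of the path.

The step leads to the diene `C=C(C)C(=C)COC(C)=O` and to `O=S=O`. The step has a 4.5 kcal/mol reaction energy at ωB97M-V/def2-TZVP//B3LYP-D3(BJ)/def2-SVP in the gas phase, in electronic energy, between the minima at the two ends of the path. The same path has a 6.7 kcal/mol reaction energy at B3LYP-D3(BJ)/def2-SVP in the gas phase, in electronic energy, between the minima at the two ends of the path. The path computed for this step runs through the exo saddle point.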